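In the reaction `c1ccc([C:4]#[N+:1][CH2-:3])cc1.c1coc(C[C:6]#[CH:9])n1>>c1ccc([C:4]2=[N:1][CH2:3][C:6](Cc3ncco3)=[CH:9]2)cc1`, a phenyl ring sits on C4, and C4 is joined by a triple bond to N1, which carries a formal positive charge. N1 has C3 as its other neighbour, a methylene end with a formal negative charge. In the second partner, C6 and C9 are the two carbons of a triple bond. C9 is the terminal carbon and carries one hydrogen. C6 bears a methylene group, and that group leads on to an oxazole ring, so the oxazole ring stands one carbon away from C6.

Two bonds form: C4-C9 and C3-C6. C4 and C3 are thus the two ends of one partner, and each of them bonds to one carbon of the triple bond: C4 to C9, the carbon with the hydrogen, and C3 to C6, the carbon with the side chain. Neither new bond involves an atom of the phenyl ring or of the oxazole ring.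

The product is drawn with a five-membered ring. Its ring atoms are C4, N1, C3, C6 and C9, with the phenyl ring on C4 and the oxazole side chain on C6. C6 and C9 stay joined, and the drawing gives them a double bond; the C4-N1 triple bond also becomes a double bond. N1 keeps C3 and C4 as its neighbours, C3 keeps its two hydrogens, C9 keeps its one hydrogen, and the drawn product bears no formal charges.

As drawn, from left to right, this step is a 1,3-dipolar cycloaddition of a nitrile ylide to an alkyne.

For the path, here the level is B3LYP-D3(BJ)/def2-SVP in the gas phase, energies are told in electronic energy and a barrier is measured from the complex of the two partners, save where something else is named. Bond orders are Wiberg bond orders in the IAO basis and charges are IAO charges.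

Where do C4 and C9, and C3 and C6, stand at a point on the way up? In the calculation, at 24% of the stretch of the path in which the bonds change, the electronic energy at B3LYP-D3(BJ)/def2-SVP in the gas phase is 10.8 kcal/mol above the complex of the two partners, with C4-C9 at 2.49 Å (bond order 0.18), C3-C6 at 2.55 Å (0.17).

Where does the transition state lie? The transition state lies at 27% of the stretch of the path in which the bonds change.

How high is that transition state? The calculation gives a barrier of 10.9 kcal/mol at B3LYP-D3(BJ)/def2-SVP in the gas phase, in electronic energy, above the complex of the two partners. Beside it stands a barrier of 12.4 kcal/mol at ωB97M-V/def2-TZVP//B3LYP-D3(BJ)/def2-SVP in the gas phase, in electronic energy, above the complex of the two partners.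

How far have the bond changes come at that transition state? Judged by how far the bond changes have come at the transition state, 19% on average (under 40% early, over 60% late), the transition state is early; the per cent of the stretch says where it lies on the way, which is another measure.

The path has a single stage. What lengths and bond orders do C4-C9 and C3-C6 show near the close of the stretch? On the computed path, at 97% of the stretch of the path in which the bonds change, the electronic energy at B3LYP-D3(BJ)/def2-SVP in the gas phase is 61.4 kcal/mol below the complex of the two partners, with C4-C9 at 1.73 Å (bond order 0.97), C3-C6 at 1.52 Å (0.99). At 97% of that stretch the path is not yet at its end: the energy there lies 27.7 kcal/mol above the minimum at the product end of the path. The step has a -89.1 kcal/mol reaction energy at B3LYP-D3(BJ)/def2-SVP in the gas phase, in electronic energy, between the minima at the two ends of the path.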